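When we talk about the barrier of this step, which number do we mean?

Start with the drawn reaction and the groups on its atoms: `CC(C)Cc1cc[c:6](-[c:1]2[n:8][o:4][c:7](=O)[o:3]2)o1>>CC(C)Cc1cc[c:6]([N:8]=[C:1]=[O:3])o1.O=[C:7]=[O:4]`. C6 is a furan ring carbon beside the ring oxygen, and the other carbon beside that oxygen carries an isobutyl group. C6 also carries C1, an atom of a second ring. That ring is five-membered. In it, C1 is bonded to N8 and O3, N8 is bonded to O4, and C7 joins O4 to O3 and carries a carbonyl oxygen. On the right, C6 carries N8, and the chain runs on through C1 to O3. C7 leaves with O4 and its carbonyl oxygen as carbon dioxide. So C6-N8 forms, while C6-C1, N8-O4 and C7-O3 break. C1-O3 rises to a double bond, and O4-C7 rises to a double bond as well.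

As drawn, from left to right, this step is a loss of carbon dioxide from a dioxazolone to an isocyanate (the Lossen type).

How high is the saddle point of this step? And how does its number move with the kind of energy and the starting point of the count? Let us take these one at a time.

Unless something else is named, barriers are counted from the reactant at its lowest located minimum and given in electronic energy, in the gas phase, at ωB97M-V/def2-TZVP//B3LYP-D3(BJ)/def2-SVP. On that footing the calculation arrives at a barrier that comes to 44.0 kcal/mol above the reactant at its lowest located minimum, in electronic energy at ωB97M-V/def2-TZVP//B3LYP-D3(BJ)/def2-SVP in the gas phase.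

Now we walk through the kinds of energy. The zero-point vibrations come in, and the step has a barrier that comes to 41.2 kcal/mol above the reactant at its lowest located minimum, in electronic energy with zero-point energy at ωB97M-V/def2-TZVP//B3LYP-D3(BJ)/def2-SVP in the gas phase. The thermal terms come next, with a barrier that comes to 41.8 kcal/mol above the reactant at its lowest located minimum, in enthalpy at ωB97M-V/def2-TZVP//B3LYP-D3(BJ)/def2-SVP in the gas phase. The harmonic series ends at a barrier that comes to 40.2 kcal/mol above the reactant at its lowest located minimum, in free energy (harmonic, 1 atm) at ωB97M-V/def2-TZVP//B3LYP-D3(BJ)/def2-SVP in the gas phase.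

The treatment of low modes after Grimme gives each vibration an entropy between that of a harmonic oscillator and that of a free rotor, closer to the rotor the softer the vibration, while zero-point energy and enthalpy stay harmonic. With that treatment the step has a barrier that comes to 40.5 kcal/mol above the reactant at its lowest located minimum, in free energy (low modes after Grimme, 1 atm) at ωB97M-V/def2-TZVP//B3LYP-D3(BJ)/def2-SVP in the gas phase.

What about the standard state? The harmonic treatment gives a barrier that comes to 40.2 kcal/mol above the reactant at its lowest located minimum, in free energy (harmonic, 1 M) at ωB97M-V/def2-TZVP//B3LYP-D3(BJ)/def2-SVP in the gas phase. The treatment of low modes gives a barrier that comes to 40.5 kcal/mol above the reactant at its lowest located minimum, in free energy (low modes after Grimme, 1 M) at ωB97M-V/def2-TZVP//B3LYP-D3(BJ)/def2-SVP in the gas phase.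

Where does the count start? So far it has started from the zero named above, but the path itself has a minimum of its own at the reactant end. From there the saddle point has a barrier that comes to 42.5 kcal/mol above the minimum at the reactant end of the path, in electronic energy at ωB97M-V/def2-TZVP//B3LYP-D3(BJ)/def2-SVP in the gas phase.

Now to where the step leads. The step has a -42.6 kcal/mol reaction energy between the minima at the two ends of the path, in electronic energy at ωB97M-V/def2-TZVP//B3LYP-D3(BJ)/def2-SVP in the gas phase. It also has a -47.1 kcal/mol reaction energy between the minima at the two ends of the path, in electronic energy at B3LYP-D3(BJ)/def2-SVP in the gas phase.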